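The forecaster could see the structures and the two bonds that change, but it could see no number of the calculation. The reaction as drawn is `c12c(n(Cc3ccc(OC)cc3)cc2)n[c:2](cc1-c1ccco1)[Cl:6].[n-:9]1cccn1>>[n:9]1(cccn1)-[c:2]1nc2n(Cc3ccc(OC)cc3)ccc2c(c1)-c1occc1.[Cl-:6]`. The change drawn is an attack by an anion at a halogen-bearing aromatic carbon. The substrate has a six-membered ring fused to a five-membered ring. The five-membered ring bears a methoxybenzyl group on its nitrogen, and the six-membered ring bears a furyl group. C2 carries Cl6 and has a ring nitrogen as its neighbour. The pyrazolide bears its formal negative charge on N9. C2-N9 forms and C2-Cl6 breaks.

The forecaster reasoned that the ring nitrogen beside C2 could hold the negative charge as N9 adds. It expected the fused pyrrole ring to donate electron density and blunt the electrophilicity of the pyridine ring. The forecaster judged the furyl group too remote from C2 to give more than mild help, and it thought the methoxybenzyl group a spectator. The forecaster judged the pyrazolide a delocalised anion and so only a moderate nucleophile. A blind estimate of the barrier would rest on that anion and on the blunted ring. The forecaster expected C2-N9 to be largely formed at the saddle point and somewhat longer than a normal single bond to an aromatic carbon. It expected C2-Cl6 to be clearly stretched at the saddle point because chloride should leave readily once the ring has accepted charge.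

Now the computed energies. Structures and energies were computed with the neural network potential OrbMol v2. The zero is the partners' complex, in gas-phase electronic energy. For the step as a whole, the computation returns a reaction energy of -38.8 kcal/mol, between the two end minima, where the products lie together as one complex. The computed step has a 17.8 kcal/mol barrier. The blind guess of 21.0 kcal/mol for the barrier was 3.2 kcal/mol too high. The barrier counts from one conformer and arrangement of the partners, and a lower one is not ruled out.

Next come the two changing bonds. Bond orders (Wiberg) and charges stem from GFN2-xTB. The optimised saddle point shows a C2-N9 bond order of 0.37 in the transition state and C2-N9 measuring 1.98 Å at the saddle. The guess of 1.80 Å for C2-N9 came out 0.18 Å too short. The product has C2-N9 measuring 1.41 Å at the product end of the path. For the bond to chlorine, the reactant has C2-Cl6 of length 1.75 Å at the start of the path. The saddle point shows a C2-Cl6 bond order of 0.89 in the transition state and C2-Cl6 measuring 1.79 Å at the saddle. The forecast of 2.08 Å for C2-Cl6 came out 0.29 Å too long. The potential mimics ωB97M-V/def2-TZVPD. The energy of the saddle point was lowered by three tenths of a kcal/mol, to agree with DFT on steps of this kind.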